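What could the forecaster see? It saw the structures, the bonds that change, the level and the medium; it saw no number of the calculation. The reaction as drawn is `O=C(NC(C)(C)[C:9](=O)[O-:3])C(Nc1ccc(-c2cnco2)c(c1)OC)=O.[CH3:2][Br:1]>>c1(cc(NC(C(=O)NC(C)(C)[C:9]([O:3][CH3:2])=O)=O)ccc1-c1cnco1)OC.[Br-:1]`. The change drawn is a substitution of halide by a carboxylate. In the drawing the substrate carries its carboxylate at C9, with O3 as the charged oxygen, and the bromomethane consists of C2 bearing Br1. Which bonds are at stake? O3-C2 forms and C2-Br1 breaks. The drawing alone says nothing on how high the step is, or on how long those bonds are at the saddle point.

What can reasoning from the structures offer? The forecaster reasoned that bromide was a good leaving group. It judged that the step should release energy and that this should favour a lower barrier. It reasoned that a carboxylate was a weak nucleophile because its charge was shared over two oxygens. The neighbouring amide hydrogen was expected to hold that charge back further. The forecaster concluded that the barrier should lie above the value for a simple small carboxylate. The forecaster expected an early transition state for an energy-releasing step. There the carbon-bromine bond should be stretched only in part, and the forming carbon-oxygen bond should be long. It guessed one value for the barrier and one for each of the two lengths.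

How high is the step? The source of energies and coordinates is the neural network potential OrbMol v2. The measure is gas-phase electronic energy, from the complex of the two partners, save where noted. The calculation yields a 14.4 kcal/mol barrier. The blind guess of 14.0 kcal/mol for the barrier lies 0.4 kcal/mol under the calculated value. The path was followed from a single initial conformer.

What has to be known next is the arrangement of O3, C2 and Br1. The computed structure shows an angle O3-C2-Br1 of 176° at the saddle point. Two further quantities need a definition: GFN2-xTB provided charges and Wiberg bond orders. With that defined, how much bonding do the changing bonds carry? Around C2 the computed structure has O3-C2 with a bond order of 0.32 at the saddle and C2-Br1 with a bond order of 0.57. Inside the carboxylate it has C9-O3 with a bond order of 1.42. Does charge move between the two partners? The substrate has given up charge at the transition state, and the bromomethane has taken up charge at the transition state.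

That leaves the distances themselves, and each needs its own check. How long is the new bond? The computed structures show O3-C2 measuring 1.46 Å in the path's last minimum and O3-C2 at 2.00 Å in the transition structure. The guess of 2.05 Å for O3-C2 is 0.05 Å longer than the calculated value. And the bond that breaks? The computed structures give a C2-Br1 length of 1.97 Å at the path's reactant end and C2-Br1 at 2.40 Å at the transition state. The forecast of 2.34 Å for C2-Br1 is 0.06 Å shorter than the calculated value. The potential stands in for ωB97M-V in def2-TZVPD.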